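In `C[Si](C)(C)C[C@H:3]1[CH2:4][CH2:9][C:5]1=O>>C[Si](C)(C)C[CH:3]=[C:5]=O.[CH2:4]=[CH2:9]`, C3 carries one hydrogen and a trimethylsilylmethyl group, with the silicon one carbon away from C3; C5 carries the carbonyl oxygen; C4 and C9 are methylene carbons. As drawn, from left to right, this step is a [2+2] cycloreversion of a cyclobutanone to a ketene and an alkene.

What is the left side? It is a single molecule, the cyclobutanone `C[Si](C)(C)C[C@H:3]1[CH2:4][CH2:9][C:5]1=O`, with a four-membered ring. The ring atoms in order are C3, C4, C9 and C5, with C5 bonded back to C3. C3 is a stereocentre, drawn with a defined configuration.

What is the right side? It is two separate molecules, the ketene `C[Si](C)(C)C[CH:3]=[C:5]=O` and ethene `[CH2:4]=[CH2:9]`. The ketene holds C3 and C5, and ethene holds C4 and C9.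

Which bonds are gone? C3-C4 breaks, and C9-C5 breaks.

Which bonds are new? No pair of atoms unbonded on the left is bonded on the right. C3-C5 rises to a double bond, and C4-C9 rises to a double bond.

What sits at the reacting atoms on the right? C3 is doubly bonded and is no stereocentre. C5 stands between two double bonds, one to C3 and one to the oxygen.

Both levels are run on one set of geometries, from B3LYP-D3(BJ)/def2-SVP; the energies are electronic, in the gas phase; a reaction energy is the difference between the separate, relaxed molecules of the two sides. For this step the calculation gives a reaction energy of 28.7 kcal/mol at M06-2X/def2-TZVP and of 31.0 kcal/mol at ωB97M-V/def2-TZVP, a shift of +2.3 kcal/mol. Within the class, over 53 counted steps, the same change of level shifts the reaction energy by +2.3 kcal/mol in the median, by +2.0 kcal/mol to +2.7 kcal/mol in eight of ten; among those counted, this step lies inside that span. With a further step of this class in hand, its reaction energy at M06-2X/def2-TZVP plus 2.3 kcal/mol stands for the one at ωB97M-V/def2-TZVP, usually to within 0.4 kcal/mol, that span's farthest reach from its median; what the margin covers is the shift's spread among the counted steps, not the error of either level. Worked on this step, 28.7 kcal/mol plus 2.3 kcal/mol makes 31.0 kcal/mol: the value at ωB97M-V/def2-TZVP, to the tenth.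

How often such an estimate holds was counted on some computed cases of the class; for further cases it may hold less often.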